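`COC(=O)C[C@:8]1([C:4](C)=O)[CH:3]=[CH:1][CH:2]=[CH:6]1`

I start with what is drawn. The ring has five carbons. C8 is the ring carbon with no hydrogen. It bears the acetyl group through C4, and it bears a methylene that leads to the ester group. C3 stands on one side of C8 and C6 on the other. Each of these two carries one hydrogen. C3 is double-bonded to C1, and C2 is double-bonded to C6.

I write the step down: `COC(=O)C[C@:8]1([C:4](C)=O)[CH:3]=[CH:1][CH:2]=[CH:6]1>>COC(=O)C[C:8]1=[CH:6][CH:2]=[CH:1][C@@H:3]1[C:4](C)=O`.

The step drawn here, read from left to right, is a [1,5]-sigmatropic shift of an acyl group around a cyclopentadiene ring.

Now I read the right side. C3 carries C4 and keeps its hydrogen. C8 keeps the methylene and has joined the diene. So I can list the changes. C4-C3 forms. C4-C8 breaks. C8-C6 rises to a double bond, and so does C1-C2. C3-C1 drops to a single bond, and so does C2-C6.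

What would one expect from these structures alone? The forecaster reasoned that C4 could bind weakly to C8 and C3 at once. It pictured C4 over the edge between those two atoms and partly bonded to each. The forecaster argued that the ring would need little reorganization beyond a pyramidal C3 and a flat C8. The forecaster expected a single smooth motion and no intermediate. That should give one stage. The two bonds should change together, and the transition state should lie midway. The forecaster guessed a barrier from the favourable orbital situation of the carbonyl group.

Now I walk the path. Unless something else is named, an energy here is an electronic energy at B3LYP-D3(BJ)/def2-SVP in the gas phase, and a barrier is counted from the minimum at the reactant end of the path. Bond orders are Wiberg bond orders in the IAO basis and charges are IAO charges.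

I watch C4 between C3 and C8: at 27% of the stretch of the path in which the bonds change the electronic energy at B3LYP-D3(BJ)/def2-SVP in the gas phase is 12.2 kcal/mol above the minimum at the reactant end of the path, with C4-C3 at 2.12 Å (bond order 0.15), C4-C8 at 1.70 Å (0.73).

Where does the transition state lie? The transition state lies at 48% of the stretch of the path in which the bonds change. The blind forecast that the transition state would be central holds: judged by how far the bond changes have come at the transition state, 50% on average (under 40% early, over 60% late), the transition state is central; the per cent of the stretch says where it lies on the way, which is another measure.

Do the two bonds change together? C4-C3 reaches half of its change at 51% of the stretch of the path in which the bonds change, and C4-C8 reaches half of its change at 45% of that stretch. The blind forecast that the two bonds would change together along the path comes close: the numbers lean only slightly against exact synchrony and put the breaking of C4-C8 a little ahead, though not by enough on every measure for a firm call.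

How many stages does the path have? The forecast that the path would run in one stage holds: the path runs in one stage.

How high is the saddle? The calculation gives a 23.0 kcal/mol barrier in electronic energy above the minimum at the reactant end of the path at ωB97M-V/def2-TZVP//B3LYP-D3(BJ)/def2-SVP in the gas phase. The path itself stands at a 20.3 kcal/mol barrier in electronic energy above the minimum at the reactant end of the path at B3LYP-D3(BJ)/def2-SVP in the gas phase. The blind forecast of 23.0 kcal/mol for the barrier in electronic energy above the minimum at the reactant end of the path at B3LYP-D3(BJ)/def2-SVP in the gas phase was 2.7 kcal/mol too high.

I go on to C4-C3 and C4-C8 once more: at 97% of the stretch of the path in which the bonds change the electronic energy at B3LYP-D3(BJ)/def2-SVP in the gas phase is 5.1 kcal/mol above the minimum at the reactant end of the path, with C4-C3 at 1.57 Å (bond order 0.87), C4-C8 at 2.27 Å (0.07).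

The point at 97% of that stretch is not the path's end: its energy stands 6.4 kcal/mol above the minimum at the product end of the path. The step has a -1.3 kcal/mol reaction energy in electronic energy between the minima at the two ends of the path at B3LYP-D3(BJ)/def2-SVP in the gas phase.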